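Methyl groups, an acyl group and a single hydrogen sit on the reacting atoms of this step: `C/[N:5]=[N+:1](\C)[N-:8]C(=O)C(F)F.C[C:2]#[CH:7]>>C[N:5]1[N:1](C)[N:8](C(=O)C(F)F)[CH:7]=[C:2]1C`. The step drawn here, read from left to right, is a 1,3-dipolar cycloaddition of an azimine to an alkyne.

What does the azimine carry? It is an open chain of three nitrogen atoms, with N5 and N8 at its ends and N1 between them. N5 carries a methyl group and is joined to N1 by a double bond. N1 carries a second methyl group and a formal positive charge. N8 is joined to N1 by a single bond and carries a formal negative charge. N8 also bears the acyl group, a carbonyl carbon with a difluoromethyl group on it.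

What does the alkyne carry? The alkyne is propyne. C2 is its inner carbon and bears the methyl group. C7 is its end carbon and bears the hydrogen. A triple bond joins C2 and C7.

Which atoms become linked? Two bonds form, each from an end of the nitrogen chain to a carbon of the alkyne. N5-C2 joins the methyl-bearing nitrogen end to the methyl-bearing carbon. N8-C7 joins the acylated nitrogen end to the carbon that bears the hydrogen. N5-N1 drops to a single bond, and C2-C7 drops to a double bond.

What is new in the product? The two new bonds close a ring of five atoms, three nitrogens in a row and two carbons. N5 now bears its methyl group and C2, N8 bears its acyl group and C7, and the formal charges on N1 and N8 are gone.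

Geometries from B3LYP-D3(BJ)/def2-SVP; on them electronic energies in the gas phase, barriers from the separated molecules. 15.3 kcal/mol at M06-2X/def2-TZVP, 13.9 kcal/mol at ωB97M-V/def2-TZVP: this step's barrier moves by -1.4 kcal/mol between the two. For that change the class's median is -0.9 kcal/mol over 255 steps computed alike; eight of ten lie between -1.7 kcal/mol and -0.2 kcal/mol; this step lies inside that span. In eight of ten or more of these steps the class's median, added to the barrier at M06-2X/def2-TZVP, gave the barrier at ωB97M-V/def2-TZVP to within 0.8 kcal/mol: on a next step of the class computed alike allow for that much. On this step itself 15.3 kcal/mol with the median added gives 14.4 kcal/mol, 0.5 kcal/mol from the 13.9 kcal/mol at ωB97M-V/def2-TZVP: within that allowance.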